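`CCC[C:5](/[CH:7]=[CH:2]\[CH:8]=[CH2:6])=[C:1]=O`

C1-C6 is the new bond that has to form in `CCC[C:5](/[CH:7]=[CH:2]\[CH:8]=[CH2:6])=[C:1]=O>>CCC[C:5]1=[CH:7][CH:2]=[CH:8][CH2:6][C:1]1=O`, and no bond has to break outright.

As drawn, from left to right, this step is a six-electron ring closure of a dienylketene to a cyclohexa-2,4-dienone.

What is the starting molecule? It is a ketene: C1 bears the oxygen and is doubly bonded to C5. Besides C1, C5 bears a propyl chain and a diene arm, which it holds through C7. The arm runs from C7 through C2 and C8 to C6, with one double bond between C7 and C2 and another between C8 and C6. As drawn, the C7-C2 double bond is cis, with C5 and C8 on the same side of it.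

What sits at the atoms that change? C1 bears the oxygen and no hydrogen. C5 bears the propyl chain and no hydrogen. C7, C2 and C8 bear one hydrogen each, and the methylene end C6 bears two.

What happens to the bonds of the chain? C1-C5 drops to a single bond. C5-C7 rises to a double bond. C7-C2 drops to a single bond. C2-C8 rises to a double bond. C8-C6 drops to a single bond.

What stays as drawn? The oxygen remains doubly bonded to C1, and the propyl chain remains on C5. Neither appears among the bonds that change.

What is new in the product? C1-C6 closes a six-membered ring. C1 is now a ring ketone carbon, bonded to C5 and C6, and C6 is now a ring methylene between C1 and C8.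

Counted from the reactant at its lowest located minimum: electronic energies, gas phase, geometries from B3LYP-D3(BJ)/def2-SVP throughout.

9.6 kcal/mol at B3LYP-D3(BJ)/def2-SVP, 10.9 kcal/mol at B3LYP-D3(BJ)/def2-TZVP: this step's barrier moves by +1.3 kcal/mol between the two.

For that change the class's median is +1.3 kcal/mol over 63 steps computed alike; eight of ten lie between +0.9 kcal/mol and +1.7 kcal/mol; this step lies inside that span.

The barrier at B3LYP-D3(BJ)/def2-SVP with the class's median added came within 0.4 kcal/mol of the barrier at B3LYP-D3(BJ)/def2-TZVP in eight of ten or more of these steps: allow for as much on a next step of the class.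

Held against this step: the sum, 10.9 kcal/mol, lies 0.0 kcal/mol from the barrier at B3LYP-D3(BJ)/def2-TZVP, 10.9 kcal/mol: inside the allowance.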